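`CC[C:4]#[N+:2][CH2-:8].c1ccc([C:1]#[CH:9])nc1>>CC[C:4]1=[N:2][CH2:8][CH:9]=[C:1]1c1ccccn1`

`CC[C:4]#[N+:2][CH2-:8].CC(C)[C:1]#[CH:9]>>CC[C:4]1=[N:2][CH2:8][CH:9]=[C:1]1C(C)C`

The pair shown is made of two reactions of a single class: each time, from left to right as drawn, a 1,3-dipolar cycloaddition of a nitrile ylide to an alkyne.

Common to the 2-pyridyl member and the isopropyl member is one left-hand partner, the nitrile ylide `[CH2-:8][N+:2]#[C:4]CC`: an ethyl group on C4, a carbon-nitrogen triple bond, the positive formal charge on N2 and the negative one on the methylene end C8. The other left-hand partner is in each case a terminal alkyne with hydrogen on C9: `[CH:9]#[C:1]c1ccccn1` in the 2-pyridyl member, `[CH:9]#[C:1]C(C)C` in the isopropyl member. The right-hand sides are the single neutral molecules `CC[C:4]1=[N:2][CH2:8][CH:9]=[C:1]1c1ccccn1` and `CC[C:4]1=[N:2][CH2:8][CH:9]=[C:1]1C(C)C`, in that order. Each of these contains a five-membered ring with one nitrogen atom in it. In both reactions, C4-C1 forms and C8-C9 forms. C1-C9 drops to a double bond. The carbon-nitrogen triple bond of the left-hand side is a double bond on the right-hand side, and the two formal charges are gone. The one group that is changed is the substituent on C1: a 2-pyridyl group, joined through the ring carbon next to its nitrogen, or an isopropyl group, joined through the carbon that bears its two methyl groups. On each side this group sits directly on C1, an atom whose bonds change: on the left-hand side C1 is an alkyne carbon, and on the right-hand side it is a ring carbon bonded to C4 and double-bonded to C9.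

Right-hand side less left-hand side, taken between the separate, relaxed molecules of the two sides: that is either member's reaction energy; lower means more negative or less positive, and a lower member is named only where the two differ by more than 1.0 kcal/mol; reactants and products keep the structures optimised at B3LYP-D3(BJ)/def2-SVP, at whichever level their energy is computed; the four reaction energies are electronic energies, computed for the gas phase.

The reaction energies at B3LYP-D3(BJ)/def2-SVP are -96.2 kcal/mol (the 2-pyridyl member) and -92.9 kcal/mol (the isopropyl member); the 2-pyridyl member's reaction energy is the lower of the two, by 3.3 kcal/mol.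

For the reaction energy at ωB97M-V/def2-TZVP the calculation returns -98.9 kcal/mol for the 2-pyridyl member and -95.9 kcal/mol for the isopropyl member; the 2-pyridyl member's reaction energy is the lower of the two, by 3.0 kcal/mol.

The difference, the isopropyl member's reaction energy less the 2-pyridyl member's, is what a formal exchange would cost or give: the isopropyl member's reaction forwards together with the 2-pyridyl member's backwards.

From B3LYP-D3(BJ)/def2-SVP to ωB97M-V/def2-TZVP, -2.7 kcal/mol is the shift of the 2-pyridyl member's reaction energy and -3.0 kcal/mol that of the isopropyl member's; the difference reads +3.3 kcal/mol at B3LYP-D3(BJ)/def2-SVP and +3.0 kcal/mol at ωB97M-V/def2-TZVP and so changes by 0.3 kcal/mol.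

In this class, where 330 pairs of 305 reactions are counted, signs aside, the median is 2.9 kcal/mol for a reaction energy's shift and 0.4 kcal/mol for a difference's change, and 0.7 kcal/mol bounds the change in eight pairs out of ten; of 193 pairs with a lower member at B3LYP-D3(BJ)/def2-SVP, that member is still the lower at ωB97M-V/def2-TZVP in 174, the other one in none, and the call is too close in 19; the pairs counted for the class include this pair.

In the case of one more pair from this class, carry the difference at B3LYP-D3(BJ)/def2-SVP over unchanged; eight times out of ten the difference at ωB97M-V/def2-TZVP lies within 0.7 kcal/mol of that; the lower member stays the lower in 174 of 193 pairs that can be ranked; single reaction energies are shifted at least twice as much, 2.9 kcal/mol against 0.4 kcal/mol in the median; whether either level is right in itself, these counts do not say.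

Held against that rule, this pair's difference changes by 0.3 kcal/mol, within the rule's 0.7 kcal/mol; the 2-pyridyl member stays the lower member, at B3LYP-D3(BJ)/def2-SVP and at ωB97M-V/def2-TZVP.

How often such an estimate holds was counted on some computed cases of the class; for further cases it may hold less often.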